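`C[CH:8]=[CH2:4].C[O:3][CH2:1][CH:10]=[C:11](C)[CH3:2]`

I list the bonds. C4-H2 forms and C8-O3 forms. H2-C2 breaks and O3-C1 breaks. That is the whole ledger of made and broken bonds.

Now the two reactants. One is `C[CH:8]=[CH2:4]`, an alkene whose C8 carries a methyl group and whose C4 is a methylene end. The other is `C[O:3][CH2:1][CH:10]=[C:11](C)[CH3:2]`, an allylic methyl ether. In it O3 sits on C1, C1 sits on C10, C10 is doubly bonded to C11, and C11 carries two methyl groups. C2 is one of these, and H2 is one of its hydrogens.

I read the products: `C[C:11]([CH:10]=[CH2:1])=[CH2:2]` and `C[O:3][CH:8](C)[CH3:4]`. The alkene takes up H2 at C4 and the methoxy oxygen at C8. Between reactant and product, C8-C4 drops to a single bond. In the ether fragment, C11-C2 rises to a double bond, C11-C10 drops to a single bond, and C10-C1 rises to a double bond. What remains is a diene.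

I count the reacting atoms: C4, H2, C2, C11, C10, C1, O3, C8. They form a ring of eight atoms at the transition state.

My questions are these. How long are the four forming and breaking bonds at the saddle point? Has the hydrogen transfer come further than the oxygen transfer, or is it the reverse? How high is the barrier?

The RGD1 data set reports no path followed from this saddle point at a DFT level; it assigned the saddle point to this reaction with a trained classifier. The saddle point and the energies are the set's: electronic energies at B3LYP-D3/TZVP in the gas phase, each side as the set optimised it, each molecule on its own. Ours, at B3LYP-D3(BJ)/def2-SVP on the set's geometries, are the bond orders (Wiberg, IAO basis) and the IAO charges.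

I take the distances. The optimised saddle point has 1.16 Å for C4-H2 and 2.06 Å for C8-O3 and 1.85 Å for H2-C2 and 1.66 Å for O3-C1 at the transition state.

Next, the hydrogen side against the oxygen side. For the two new bonds, the bond order of C8-O3 at the transition state, 0.32, is smaller than that of C4-H2, 0.74. For the two breaking bonds, the bond order of H2-C2 at the transition state, 0.16, is smaller than that of O3-C1, 0.65. In shares of change, C4-H2 has made 77% of its change in bond order at the transition state, and C8-O3 has made 34% of its change in bond order. On the breaking side, H2-C2 has made 83% of its change in bond order, and O3-C1 has made 32% of its change in bond order. I set the pairs against each other: at the transition state, C4-H2 is further along than C8-O3, and at the transition state, H2-C2 is further along than O3-C1. What of the two bonds at oxygen? C8-O3 and O3-C1 are about equally far along at the transition state.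

Which side does the saddle point look like? On average the four forming and breaking bonds stand at 57% of their change in bond order at the transition state, and this is a central transition state.

The carbon skeleton comes next. The calculation finds C11-C2 with a bond order of 1.48 at the transition state, C11-C10 with a bond order of 1.39 and C10-C1 with a bond order of 1.26. The alkene partner shows C8-C4 with a bond order of 1.21.

Now the energies. The computed climb is a barrier above the separate reactants that comes to 60.1 kcal/mol. Comparing the two sides gives a -6.3 kcal/mol reaction energy. The way back has a 66.5 kcal/mol reverse barrier above the separate products. A second calculation, at the more reliable ωB97M-V/def2-TZVP//B3LYP-D3(BJ)/def2-SVP and with each molecule at its lowest located minimum, gives this step a forward barrier of 69.5 kcal/mol.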